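`C[C:9]([N+](=O)[O-])=[CH2:3].Fc1cc(F)cc([C:6](=[O:4])[O:7][OH:8])c1>>C[C@:9]1([N+](=O)[O-])[CH2:3][O:8]1.Fc1cc(F)cc([C:6]([OH:4])=[O:7])c1`

`C[C:9](Cl)=[CH2:3].Fc1cc(F)cc([C:6](=[O:4])[O:7][OH:8])c1>>C[C@:9]1(Cl)[CH2:3][O:8]1.Fc1cc(F)cc([C:6]([OH:4])=[O:7])c1`

The two reactions drawn here belong to one class: read from left to right, each is an epoxidation of an alkene by a peracid (the Prilezhaev reaction).

The single change between the two structures stands on C9 of the alkene: the nitro member carries a nitro group there, and the chloro member a chlorine atom. The rest of the two drawings is shared. Each alkene has a methylene end, C3, doubly bonded to C9, and C9 also bears a methyl group. The oxidant in both reactions is one peracid, a benzene ring with two fluorine atoms and a peroxy acid group. In that group, C6 is doubly bonded to O4 and singly bonded to O7, O7 is bonded to O8, and O8 holds H8.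

The bond changes as drawn are the same in both members. The bonds C3-O8 and C9-O8 form, O8-O7 breaks, O8-H8 breaks, and H8-O4 forms. C3-C9 drops to a single bond, O7-C6 rises to a double bond, and C6-O4 drops to a single bond. The changed group therefore sits directly on a reacting atom: C9 is one of the two carbons to which O8 becomes bonded.

Each member gives an epoxide, a three-membered ring of C3, C9 and O8, with the methyl group and the varied group on C9. The second product, common to both, is the fluorinated benzoic acid, in which C6 is doubly bonded to O7 and singly bonded to O4, and O4 holds the former H8.

No structure is optimised anew for either level: the geometries are those of B3LYP-D3(BJ)/def2-SVP; no lower barrier is named where the two lie within 1.0 kcal/mol; the zero of both barriers is the separated molecules; all barriers here are electronic energies in the gas phase.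

The nitro member's barrier stands at 31.8 kcal/mol and the chloro member's at 27.5 kcal/mol at M06-2X/def2-TZVP; the chloro member's is the lower by 4.3 kcal/mol.

At ωB97M-V/def2-TZVP the calculation gives 28.3 kcal/mol for the nitro member and 23.8 kcal/mol for the chloro member; the chloro member's is the lower by 4.5 kcal/mol.

Set against M06-2X/def2-TZVP, ωB97M-V/def2-TZVP moves the nitro member's barrier by -3.5 kcal/mol and the chloro member's by -3.7 kcal/mol; the chloro member's barrier less the nitro member's makes a gap of -4.3 kcal/mol before the change and of -4.5 kcal/mol after, a move of 0.2 kcal/mol.

Taking the counted pairs of the class together, 570 pairs of 412 reactions, a barrier's move has a median size of 4.1 kcal/mol, a gap's move one of 0.2 kcal/mol, and eight of ten gaps move by no more than 0.5 kcal/mol; counted over the 443 pairs whose gap is called at M06-2X/def2-TZVP: the same order at ωB97M-V/def2-TZVP in 422, the other order in none, too close to call in 21; this pair is one of those counted.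

As for a further pair of this class, take the gap at M06-2X/def2-TZVP as the estimate of the gap at ωB97M-V/def2-TZVP, usually to within 0.5 kcal/mol; against a gap's 0.2 kcal/mol, a barrier's own median move is 4.1 kcal/mol: twice as much or more; what is counted is what the change of level does to a pair's gap, not the error of either level.

This pair's own move of the gap, 0.2 kcal/mol, lies within the 0.5 kcal/mol that covers eight cases of ten; the pair's order holds: the chloro member has the lower barrier at M06-2X/def2-TZVP and at ωB97M-V/def2-TZVP.

How often such an estimate holds was counted on some computed cases of the class; for further cases it may hold less often.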